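A: Here is the step as drawn: `CC(C)(C)O[CH2:1][C:9][N:7](C)C>>CC(C)(C)O/[CH:1]=[CH:9]\[N:7](C)C`. Start on the left. C9 is bonded to C1 and to N7, and it carries no hydrogen. N7 bears two methyl groups.

B: And the neighbour?

A: C1 holds two hydrogens, one of them H1, and an oxygen that leads to a tert-butyl group.

B: Now the right-hand side. What has changed there?

A: The former H1 now stands on C9. So H1-C9 forms, H1-C1 breaks, and C1-C9 rises to a double bond. C1 keeps its oxygen and its other hydrogen, and C9 keeps N7.

B: What do we call that?

A: The step drawn here, read from left to right, is a 1,2-shift of hydrogen in a singlet carbene.

B: Then the open questions. How high is the barrier? From which starting point is it counted? Does the number move with the level of theory, and does it move with a surrounding medium?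

A: We need a convention for all of that. The setting, unless another is named: electronic energy, ωB97M-V/def2-TZVP//B3LYP-D3(BJ)/def2-SVP, the gas phase, with a barrier measured from the reactant at its lowest located minimum.

B: So how high does this hydrogen have to climb?

A: The calculation finds a barrier of 24.0 kcal/mol in electronic energy above the reactant at its lowest located minimum at ωB97M-V/def2-TZVP//B3LYP-D3(BJ)/def2-SVP in the gas phase.

B: Is that lowest minimum also the place where the path begins?

A: The path has an end point of its own on the reactant side, and that makes a second zero. Counting from it, we have a barrier of 23.5 kcal/mol in electronic energy above the minimum at the reactant end of the path at ωB97M-V/def2-TZVP//B3LYP-D3(BJ)/def2-SVP in the gas phase.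

B: Keep the geometries and change the level. What comes out?

A: On the geometries optimised at B3LYP-D3(BJ)/def2-SVP, the saddle point's and those of the minima on both sides, the barrier in electronic energy above the reactant at its lowest located minimum in the gas phase comes to 22.2 kcal/mol at B3LYP-D3(BJ)/def2-SVP, 25.0 kcal/mol at B3LYP-D3(BJ)/6-31G(d), 22.4 kcal/mol at ωB97X-D/def2-SVP and 24.0 kcal/mol at ωB97M-V/def2-TZVP.

B: Set those against the level of the geometry itself. What about the other basis set?

A: From B3LYP-D3(BJ)/def2-SVP to B3LYP-D3(BJ)/6-31G(d)//B3LYP-D3(BJ)/def2-SVP the barrier, counted from the reactant at its lowest located minimum, rises by 2.8 kcal/mol; both barriers are in electronic energy in the gas phase.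

B: And the other functional?

A: From B3LYP-D3(BJ)/def2-SVP to ωB97X-D/def2-SVP//B3LYP-D3(BJ)/def2-SVP the barrier, counted from the reactant at its lowest located minimum, moves by 0.2 kcal/mol: the two values count as about the same; both barriers are in electronic energy in the gas phase.

B: Now the continuum media. How many are there?

A: Two solvents, each with two models. Take the first solvent: the barrier, counted from the reactant at its lowest located minimum, rises by 1.1 kcal/mol on the way from the gas phase into a conductor-like polarizable continuum model of acetonitrile, at B3LYP-D3(BJ)/def2-SVP, in electronic energy. Its second model comes next: the barrier, counted from the reactant at its lowest located minimum, moves by 1.0 kcal/mol on the way from the gas phase into the SMD (solvation model based on density) continuum model of acetonitrile, at B3LYP-D3(BJ)/def2-SVP, in electronic energy: the two values count as about the same.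

B: And the second solvent?

A: Here is its first model: the barrier, counted from the reactant at its lowest located minimum, moves by 0.6 kcal/mol on the way from the gas phase into a conductor-like polarizable continuum model of toluene, at B3LYP-D3(BJ)/def2-SVP, in electronic energy: the two values count as about the same. Its other model follows: the barrier, counted from the reactant at its lowest located minimum, moves by 0.2 kcal/mol on the way from the gas phase into the SMD (solvation model based on density) continuum model of toluene, at B3LYP-D3(BJ)/def2-SVP, in electronic energy: the two values count as about the same.

B: Where does the step lead, once H1 has arrived on C9?

A: The step has a reaction energy that comes to -30.9 kcal/mol in electronic energy between the minima at the two ends of the path at ωB97M-V/def2-TZVP//B3LYP-D3(BJ)/def2-SVP in the gas phase. It also has a reaction energy that comes to -34.4 kcal/mol in electronic energy between the minima at the two ends of the path at B3LYP-D3(BJ)/def2-SVP in the gas phase.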